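`C[C:5](=[CH2:6])[C-:9](c1ccc([N+](=O)[O-])cc1)[N+:1](C)=[CH2:8]>>C[C:5]1=[C:9](c2ccc([N+](=O)[O-])cc2)[N:1](C)[CH2:8][CH2:6]1`

`CCC[C-:9]([C:5](C)=[CH2:6])[N+:1](C)=[CH2:8]>>CCC[C:9]1=[C:5](C)[CH2:6][CH2:8][N:1]1C`

The two reactions drawn here belong to one class: read from left to right, each is a 1,5-electrocyclisation of a C-vinyl azomethine ylide.

One change separates the two structures: the group on C9 is a 4-nitrophenyl ring in the 4-nitrophenyl member and a straight three-carbon chain in the propyl member. On that ring the nitro group stands para to C9. Everything else is common to both reactants. C9 carries the formal negative charge and is bonded to N1, which carries the formal positive charge. N1 has a methyl group and a double bond to the methylene carbon C8. C9 is also bonded to C5, which has a methyl group of its own and a double bond to the methylene carbon C6. Worth keeping in mind: the reacting atoms make a chain C8, N1, C9, C5, C6, with a methylene carbon at each end. In both reactions one bond forms, C8-C6, and none breaks. N1-C8 drops to a single bond, C5-C6 drops to a single bond, and C9-C5 rises to a double bond. The varied group sits directly on C9, an atom that keeps its three neighbours and stands at one end of C9-C5. C9 is two bonds from C8 and two bonds from C6, so neither end of the new bond carries the group. The products are neutral five-membered rings of N1, C8, C6, C5 and C9, with the double bond between C9 and C5 inside the ring. Each keeps its methyl groups on N1 and C5 and its varied group on C9.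

The barriers are given in electronic energy, all of them at B3LYP-D3(BJ)/def2-SVP; the zero of both barriers is the reactant at its lowest located minimum; the energies in both media rest on the geometries optimised in the gas phase; gaps of 1.0 kcal/mol or less are left uncalled.

In the gas phase the calculation gives 12.6 kcal/mol for the 4-nitrophenyl member and 8.8 kcal/mol for the propyl member: the two lie 3.8 kcal/mol apart, and the propyl member has the lower barrier.

In a conductor-like polarizable continuum model of toluene the barrier is 13.2 kcal/mol for the 4-nitrophenyl member and 8.3 kcal/mol for the propyl member; between the two lies a gap of 4.9 kcal/mol, the propyl member being the lower.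

Set against the gas phase, the conductor-like model of toluene moves the 4-nitrophenyl member's barrier by +0.6 kcal/mol and the propyl member's by -0.5 kcal/mol; the gap, the propyl member's barrier less the 4-nitrophenyl member's, goes from -3.8 kcal/mol to -4.9 kcal/mol: a move of 1.1 kcal/mol.

Among 141 counted pairs that 99 reactions of the class form, the sizes of the moves have these medians: 0.2 kcal/mol for a barrier, 0.2 kcal/mol for a gap; for eight of ten gaps the move is 0.5 kcal/mol or less; the order that is called in the gas phase, in 72 pairs, stands in the conductor-like model of toluene in 62, is turned round in none and is too close to call in 10; this pair is among those counted.

Turning to a further pair of the class, carry the gap over from the gas phase to the conductor-like model of toluene unchanged and allow 0.5 kcal/mol, which covers eight cases of ten; the barriers themselves move no further in this class: 0.2 kcal/mol in the median against 0.2 kcal/mol; the 0.5 kcal/mol comes from the spread of the gaps' moves and says nothing of the error of the continuum model.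

Here the gap moves by 1.1 kcal/mol, which is beyond the allowance of 0.5 kcal/mol; and the order stands: the lower barrier is the propyl member's in the gas phase and in the conductor-like model of toluene.

How often such an estimate holds was counted on some computed cases of the class; for further cases it may hold less often.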